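In `C[C@@H:2](C1CC1)/[CH:3]=[CH:4]\[CH:1]=[CH2:9]>>C/[C:2](C1CC1)=[CH:3]\[CH:4]=[CH:1]/[CH3:9]`, the bond to be made is H2-C9 and the bond to be broken is H2-C2. The step drawn here, read from left to right, is a [1,5]-sigmatropic hydrogen shift. The reactant is an open-chain diene whose two double bonds are C3-C4 and C1-C9, joined through the single bond C4-C1. C9 is the methylene end of the chain and bears two hydrogens, while C1, C3 and C4 bear one each. C2 is a saturated carbon attached to the diene at C3. It is a stereocentre, with four different substituents: H2, a methyl group, a cyclopropyl group and C3. The cyclopropane ring has three carbons and is attached to C2 through one of them. None of its bonds changes, and the methyl group on C2 stays intact. As drawn, C2 and C1 stand cis across C3-C4. The chain between the two reacting carbons runs through C2, C3, C4, C1 and C9, five carbons in all. In the same step, H2 leaves C2 and ends on C9, C2-C3 rises to a double bond, C3-C4 drops to a single bond, C4-C1 rises to a double bond and C1-C9 drops to a single bond. In the product `[CH3:9]/[CH:1]=[CH:4]\[CH:3]=[C:2](/C)C1CC1`, the new double bonds are C2-C3 and C4-C1, and C9 is a new methyl group that bears the former H2. C2 now bears the methyl and cyclopropyl groups and no hydrogen, and it is no longer a stereocentre. As drawn, the methyl group on C2 is cis to C4 across C2-C3, and C3 and C9 are cis across C4-C1. Electronic energies in the gas phase, barriers from the reactant at its lowest located minimum; both levels on geometries from B3LYP-D3(BJ)/def2-SVP. From B3LYP/def2-SVP to B3LYP-D3(BJ)/def2-SVP this step's barrier goes from 38.1 kcal/mol to 35.9 kcal/mol: by -2.2 kcal/mol. Over 502 steps of the class, computed alike, that change has a median of -1.2 kcal/mol; its middle eight tenths run from -2.9 kcal/mol to +0.6 kcal/mol: this step lies inside that span. A next step of this class computed alike: its barrier at B3LYP/def2-SVP plus the class's median, give or take 1.8 kcal/mol, is what to expect at B3LYP-D3(BJ)/def2-SVP: it held in eight of ten or more of these steps. For this step too the sum came within the allowance: 36.9 kcal/mol, 1.0 kcal/mol from its barrier at B3LYP-D3(BJ)/def2-SVP.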